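A forecaster on this case could see the structures, the bonds that change, the level and the medium, and it could see no number of the calculation. The step as drawn is `CS(=O)(=O)[N:3]=[N+:6]=[N-:4].CCOC[C:7]#[CH:8]>>CCOC[c:7]1[n:4][n:6][n:3](S(C)(=O)=O)[cH:8]1`. The step drawn here, read from left to right, is a 1,3-dipolar cycloaddition of an azide to an alkyne. Partner A is `CS(=O)(=O)[N:3]=[N+:6]=[N-:4]`, which bears N3, N4 and N6, and partner B is `[CH:8]#[C:7]COCC`, which bears C7 and C8. In the drawing, N3 carries the methylsulfonyl group and stands at one end of the chain of three nitrogens, with N6 in the middle and N4 at the other end. On the second molecule, C8 is the terminal carbon of the triple bond and bears its hydrogen, while C7 carries the methylene of the ether side chain. Two bonds form, N3-C8 and N4-C7. The drawn product holds a five-membered ring made of the three nitrogens and the two former alkyne carbons.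

Three things would have to come from these structures alone: a barrier, two lengths and the position of the transition state. The forecaster reasoned that the sulfonyl group would lower the empty orbital of partner A. It reasoned that partner B would supply the electron density and that this pairing would run faster than one with a simple alkyl azide. The forecaster judged that the main cost would still be the bending of partner A and the distortion of partner B toward the ring. The forecaster inferred from that cost a figure for the barrier above the complex of the two partners. The two new bonds were expected to differ in length. The forecaster judged N4 to be the most electrophilic end of partner A and expected N4-C7 to be the more advanced bond. N3-C8 should trail, since it would be the less polarized contact and would stand beside the sulfonyl group. The forecaster pictured new bonds still long and a ring still open, and it pictured partner A already bent. The forecaster concluded that the transition state would be central.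

The calculation locates a saddle point with a single imaginary frequency of 404i cm-1, and the path has a single stage. The bond from the sulfonylated nitrogen to the terminal carbon comes next. The optimised structure has an N3-C8 distance of 2.18 Å at the transition state. The forecast of 2.28 Å for N3-C8 came out 0.10 Å too long, which counts as a hit. The contact at the other end of the azide stands at an N4-C7 distance of 2.19 Å. The forecast of 2.16 Å for N4-C7 came out 0.03 Å too short, which counts as a hit. The path ends with an N3-C8 distance of 1.37 Å at the product end of the path and an N4-C7 distance of 1.37 Å. In the imaginary mode itself, N3-C8 makes up 43% of the stretching of the two forming bonds in the imaginary mode, and N4-C7 makes up 57% of the stretching of the two forming bonds in the imaginary mode.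

The next question is how much bonding stands at these distances. The charges are IAO charges and the bond orders are of Wiberg's kind, in the IAO basis, at B3LYP-D3(BJ)/def2-SVP. At the saddle point the calculation has N3-C8 with a bond order of 0.27 at the transition state and N4-C7 with a bond order of 0.30. Inside the partners the same structure shows N6-N4 with a bond order of 2.17 and C8-C7 with a bond order of 2.53. How far the new bonds have come is a matter of their share of the whole change. N3-C8 has made 22% of its change in bond order, and N4-C7 has made 22% of its change in bond order. N4-C7 and N3-C8 are about equally far along at the transition state, and along the path N4-C7 and N3-C8 change together. Where the saddle point stands on the path is the remaining question of geometry. The blind forecast that the transition state would be central does not hold: the transition state is early.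

What remains is the energy. The level is ωB97M-V/def2-TZVP//B3LYP-D3(BJ)/def2-SVP in the gas phase, the energies are given in electronic energy with zero-point energy and a barrier is counted from the complex of the two partners, unless something else is named. For the step from end to end the calculation gives a reaction energy that comes to -59.3 kcal/mol between the minima at the two ends of the path, in electronic energy with zero-point energy at ωB97M-V/def2-TZVP//B3LYP-D3(BJ)/def2-SVP in the gas phase. The cost of reshaping the two molecules comes next. The electronic distortion energy of partner A at B3LYP-D3(BJ)/def2-SVP in the gas phase, 22.1 kcal/mol, is larger than that of partner B, 6.3 kcal/mol. The 22.1 kcal/mol of electronic energy to distort partner A, the 6.3 kcal/mol of electronic energy to distort partner B and the electronic interaction energy of -16.0 kcal/mol between them add up to the barrier of 12.4 kcal/mol in electronic energy above the separated molecules at B3LYP-D3(BJ)/def2-SVP in the gas phase. The step has to pass a barrier of 22.6 kcal/mol above the complex of the two partners, in electronic energy with zero-point energy at ωB97M-V/def2-TZVP//B3LYP-D3(BJ)/def2-SVP in the gas phase. The blind forecast of 21.0 kcal/mol for the barrier in electronic energy with zero-point energy above the complex of the two partners at ωB97M-V/def2-TZVP//B3LYP-D3(BJ)/def2-SVP in the gas phase came out 1.6 kcal/mol too low, which counts as a hit.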